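Reacting atoms as drawn, for my own later use. In `COC(=O)[C:8](C#N)=[N+:1]=[N-:3]` the carbon C8 carries a methyl ester group, a cyano group and a double bond to N1; N1 bears a formal positive charge and is double-bonded in turn to the terminal N3, which bears a formal negative charge. In `C/[N:7]=[CH:2]/CC(F)F` the carbon C2 carries one hydrogen and a methylene group, and that methylene leads on to a carbon with two fluorine atoms and one hydrogen; C2 is double-bonded to N7, and N7 carries a methyl group. The product side is `COC(=O)[C@:8]1(C#N)[N:1]=[N:3][N:7](C)[C@@H:2]1CC(F)F`. As drawn, from left to right, this step is a 1,3-dipolar cycloaddition of a diazo compound to an imine.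

The product is one molecule with a ring of five atoms, read round as C8, N1, N3, N7, C2. Two bonds are new: C8-C2 forms between the two carbons, and N3-N7 forms between the terminal nitrogen of the diazo part and the imine nitrogen. No drawn bond is gone outright. C8-N1 drops to a single bond, and C2-N7 drops to a single bond. The formal charges on N1 and N3 are gone on the product side, and those two atoms are joined by the one double bond of the ring. C8 now has four neighbours: the ester carbon, the cyano carbon, N1 and C2. C2 has four as well: its hydrogen, the methylene carbon, N7 and C8. N7 has three: the methyl carbon, C2 and N3. Both C8 and C2 are drawn as stereocentres in the product.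

A reaction energy is the difference between the separate, relaxed molecules of the two sides; the energies are electronic, in the gas phase; the geometries come from B3LYP-D3(BJ)/def2-SVP and stay the same at both levels. From B3LYP/def2-SVP to B3LYP-D3(BJ)/def2-SVP this step's reaction energy goes from -6.0 kcal/mol to -16.1 kcal/mol; the shift is -10.1 kcal/mol. For this class (68 counted steps), shifts run from -9.2 kcal/mol to -6.0 kcal/mol in eight cases of ten, with a median of -7.8 kcal/mol; this step is among those counted and lies under that span. With a further step of this class in hand, its reaction energy at B3LYP/def2-SVP less 7.8 kcal/mol stands for the one at B3LYP-D3(BJ)/def2-SVP, with a margin of 1.8 kcal/mol, as far as that span reaches from the median; the margin is on the shift between the two levels alone, not on how accurate either level is. On this step: -6.0 kcal/mol less 7.8 kcal/mol gives -13.8 kcal/mol; at B3LYP-D3(BJ)/def2-SVP the calculation gives -16.1 kcal/mol, 2.3 kcal/mol away, outside the margin.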